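The structures as drawn are `Fc1cccc(C[C:6]#[CH:3])c1.C[S:9][OH:2]>>C[S@:9]([C:6](Cc1cccc(F)c1)=[CH2:3])=[O:2]`. Partner A is `[CH:3]#[C:6]Cc1cccc(F)c1`, which bears C3 and C6, and partner B is `C[S:9][OH:2]`, which bears O2, H2 and S9. On partner A, C6 carries a methylene group, and that methylene group links it to a benzene ring with a fluorine atom on it; C3 carries a single hydrogen at the end of the chain. On partner B, S9 carries a methyl group and O2, and O2 carries H2. The step drawn here, read from left to right, is a syn addition of a sulfenic acid to an alkyne over five centres, giving the vinyl sulfoxide. Reading the two sides against each other, C3-H2 and C6-S9 form and O2-H2 breaks, so H2 passes from O2 to C3, and S9 attaches to C6. C3-C6, drawn triple on the left, stands double on the right, and O2-S9 goes from single to double.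

Several matters stay open at this stage. Does the path pass through an intermediate, or do all three bonds change in the same step? How far has each bond come at the saddle point? Does H2 leave O2 and reach C3 in one motion? Which partner gives electrons? How high is the barrier, and where does the step end?

The geometry comes in here. The saddle point shows 1.46 Å for C3-H2 and 2.37 Å for C6-S9 and 1.16 Å for O2-H2 at the transition state. For comparison, the path opens with O2-H2 at 0.98 Å at the reactant end of the path and closes with C3-H2 at 1.09 Å at the product end of the path and C6-S9 at 1.84 Å. The path has a single stage.

Lengths give no common measure for three different bonds, and bond orders supply one. Charges are IAO charges and bond orders are Wiberg bond orders in the IAO basis, at B3LYP-D3(BJ)/def2-SVP. Around H2, C3-H2 stands at 37% of its change in bond order at the transition state, and O2-H2 stands at 38% of its change in bond order. O2-H2 and C3-H2 are about equally far along at the transition state, and along the path O2-H2 and C3-H2 change together. The carbon-sulfur bond has its own figure: C6-S9 stands at 46% of its change in bond order at the transition state. Across the whole event, the three forming and breaking bonds have made 41% of their change in bond order on average, and the transition state is central. The link between the two alkyne carbons shows a C3-C6 bond order of 2.35 at the transition state.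

Now the electrons. Which way does charge move between the two molecules? Partner B has given up 0.16 e of charge at the transition state, and partner A has taken up 0.16 e of charge at the transition state. On the sulfur side the comparison is between a charge of 0.32 e on S9 at the reactant end of the path and a charge of 0.61 e on S9 at the transition state. At C3 the same comparison sets a charge of -0.25 e on C3 at the reactant end of the path beside a charge of -0.36 e on C3 at the transition state. And the frontier orbitals of the two partners? The gap from the HOMO of partner A to the LUMO of partner B at B3LYP-D3(BJ)/def2-SVP, 6.8 eV, is larger than the gap from the HOMO of partner B to the LUMO of partner A at B3LYP-D3(BJ)/def2-SVP, 5.5 eV.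

There remains the energy. The level is ωB97M-V/def2-TZVP//B3LYP-D3(BJ)/def2-SVP in the gas phase, the energies are given in electronic energy and a barrier is counted from the complex of the two partners, unless something else is named. How high is the step? In the calculation, with the saddle point and the minima on both sides kept as optimised at B3LYP-D3(BJ)/def2-SVP, the barrier in electronic energy above the complex of the two partners in the gas phase comes to 15.1 kcal/mol at B3LYP-D3(BJ)/def2-SVP, 15.0 kcal/mol at B3LYP-D3(BJ)/def2-TZVP, 12.1 kcal/mol at PBE0-D3(BJ)/def2-SVP, 18.8 kcal/mol at ωB97X-D/def2-SVP and 18.7 kcal/mol at ωB97M-V/def2-TZVP. A computed variation concerns the medium: going from the gas phase to the SMD (solvation model based on density) continuum model of acetonitrile at B3LYP-D3(BJ)/def2-SVP, in electronic energy, moves the barrier, counted from the complex of the two partners, by 0.6 kcal/mol: the two values count as about the same. The calculation closes the step with a reaction energy that comes to -23.7 kcal/mol between the minima at the two ends of the path, in electronic energy at ωB97M-V/def2-TZVP//B3LYP-D3(BJ)/def2-SVP in the gas phase.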